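In `Br[C:5]([CH:1]=[CH2:2])=[CH2:6]`, C5 carries a bromine atom and is bonded to C1 and to the methylene end C6, while C1 carries the second methylene end C2. In `C/[CH:9]=[CH:4]/C=O`, the two alkene carbons differ: C9 carries a methyl group and C4 carries a formyl group. The drawn product is `C[C@@H:9]1[CH2:2][CH:1]=[C:5](Br)[CH2:6][C@H:4]1C=O`, a ring of six carbon atoms with the bromine on C5, the methyl group on C9 and the formyl group on C4. The step drawn here, read from left to right, is a Diels-Alder reaction. Two bonds form, C2-C9 and C6-C4. In the diene, C1-C5 rises to a double bond, while C2-C1 and C5-C6 each drop to a single bond. In the dienophile, C9-C4 drops to a single bond. The transition state discussed here is exo, with the formyl group as reference, and s-cis, and its reacting atoms form a ring of six atoms.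

A forecaster who saw no calculated number started from these structures. The forecaster reasoned that the conjugated aldehyde would lower the acceptor orbital of the dienophile and speed the reaction. The forecaster thought that the methyl group on C9 would partly offset this. For the reaction energy, one would expect two pi bonds becoming two sigma bonds in a new ring to make the step exothermic. The forecaster expected the lost conjugation of the dienophile to temper this only slightly.

Any comparison with these expectations needs a stated convention. Here the level is ωB97M-V/def2-TZVP//B3LYP-D3(BJ)/def2-SVP in the gas phase, energies are told in electronic energy and a barrier is measured from the separated molecules, save where something else is named. The climb to the saddle point is the first quantity to settle. The calculation arrives at a barrier that comes to 19.2 kcal/mol in electronic energy above the separated molecules at ωB97M-V/def2-TZVP//B3LYP-D3(BJ)/def2-SVP in the gas phase. The blind forecast of 19.5 kcal/mol for the barrier in electronic energy above the separated molecules at ωB97M-V/def2-TZVP//B3LYP-D3(BJ)/def2-SVP in the gas phase turned out 0.3 kcal/mol too high, which counts as a hit.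

The same saddle point and minima can be taken through other levels. Across them, the barrier in electronic energy above the separated molecules in the gas phase, always with the saddle point and the minima on both sides as optimised at B3LYP-D3(BJ)/def2-SVP, comes to 12.2 kcal/mol at B3LYP-D3(BJ)/def2-SVP, 14.2 kcal/mol at M06-2X/6-31G(d), 18.3 kcal/mol at M06-2X/def2-TZVP and 19.2 kcal/mol at ωB97M-V/def2-TZVP. Two of these values can also be read as shifts from the level that supplied the geometries. In the first comparison, set against B3LYP-D3(BJ)/def2-SVP, M06-2X/6-31G(d)//B3LYP-D3(BJ)/def2-SVP raises the barrier, counted from the separated molecules, by 2.0 kcal/mol; both barriers are in electronic energy in the gas phase. In the second, set against B3LYP-D3(BJ)/def2-SVP, M06-2X/def2-TZVP//B3LYP-D3(BJ)/def2-SVP raises the barrier, counted from the separated molecules, by 6.1 kcal/mol; both barriers are in electronic energy in the gas phase.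

Four continuum treatments of the solvent come last, in two pairs. The first pair shares one solvent. At B3LYP-D3(BJ)/def2-SVP, in electronic energy, a conductor-like polarizable continuum model of acetonitrile in place of the gas phase raises the barrier, counted from the separated molecules, by 1.6 kcal/mol. At B3LYP-D3(BJ)/def2-SVP, in electronic energy, the SMD (solvation model based on density) continuum model of acetonitrile in place of the gas phase raises the barrier, counted from the separated molecules, by 1.1 kcal/mol. The second pair shares another. At B3LYP-D3(BJ)/def2-SVP, in electronic energy, a conductor-like polarizable continuum model of toluene in place of the gas phase moves the barrier, counted from the separated molecules, by 0.8 kcal/mol: the two values count as about the same. At B3LYP-D3(BJ)/def2-SVP, in electronic energy, the SMD (solvation model based on density) continuum model of toluene in place of the gas phase moves the barrier, counted from the separated molecules, by 0.8 kcal/mol: the two values count as about the same.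

What remains is where the step leads. The path shows a -36.5 kcal/mol reaction energy in electronic energy between the minima at the two ends of the path at ωB97M-V/def2-TZVP//B3LYP-D3(BJ)/def2-SVP in the gas phase. It also shows a -33.1 kcal/mol reaction energy in electronic energy between the minima at the two ends of the path at B3LYP-D3(BJ)/def2-SVP in the gas phase. The step has a -43.1 kcal/mol reaction energy in electronic energy between the separate, relaxed molecules of the two sides at ωB97M-V/def2-TZVP//B3LYP-D3(BJ)/def2-SVP in the gas phase. The blind forecast of -39.0 kcal/mol for the reaction energy in electronic energy between the separate, relaxed molecules of the two sides at ωB97M-V/def2-TZVP//B3LYP-D3(BJ)/def2-SVP in the gas phase turned out 4.1 kcal/mol too high.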